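Two bonds have to be made in `COC(=O)[C:3](C#N)=[N+:6]=[N-:5].CO[CH:9]=[CH2:8]>>COC(=O)[C@:3]1(C#N)[N:6]=[N:5][C@H:9](OC)[CH2:8]1`: C3-C8 and N5-C9. C3-N6 and C8-C9, each drawn as a double bond in the reactants, each drops to a single bond in the same step. The step drawn here, read from left to right, is a 1,3-dipolar cycloaddition of a diazo compound to an alkene. The diazo compound `COC(=O)[C:3](C#N)=[N+:6]=[N-:5]` has its reacting carbon, C3, substituted by a methyl ester group and a cyano group, and C3 carries no hydrogen. C3 is also the start of the diazo unit, a chain of three atoms running from C3 through N6 to the terminal N5, with the formal positive charge on N6 and the formal negative charge on N5. The alkene `[CH2:8]=[CH:9]OC`, methyl vinyl ether, has two unlike ends. C8 is a methylene end with two hydrogens, while C9 carries one hydrogen and the methoxy group, attached through its oxygen. As drawn, the pairing of ends is fixed by the two new bonds: C3 of the diazo compound meets the methylene end C8, and the terminal N5 meets C9, the carbon with the methoxy group. At the saddle point the reacting atoms C3, N6, N5, C9 and C8 form a ring of five atoms, and the ester carbonyl group is s-trans to the reacting C3-N6 bond. The product is a neutral five-membered ring of three carbons and two nitrogens, with its formal charges gone. C3 now bears the ester and cyano groups on a ring carbon with no hydrogen, C9 is a ring carbon with the methoxy group and one hydrogen, and both are drawn as defined stereocentres. On geometries from B3LYP-D3(BJ)/def2-SVP throughout: electronic energies in the gas phase, with barriers from the separated molecules. This step's barrier is 27.0 kcal/mol at B3LYP/def2-SVP and 19.0 kcal/mol at B3LYP-D3(BJ)/def2-SVP: it moves by -8.0 kcal/mol. That move has a median of -8.4 kcal/mol in its class (633 steps computed alike) and runs from -10.2 kcal/mol to -6.8 kcal/mol in eight of ten: this step lies inside that span. The barrier at B3LYP/def2-SVP with the class's median added came within 1.8 kcal/mol of the barrier at B3LYP-D3(BJ)/def2-SVP in eight of ten or more of these steps: allow for as much on a next step of the class. For this step too the sum came within the allowance: 18.6 kcal/mol, 0.4 kcal/mol from its barrier at B3LYP-D3(BJ)/def2-SVP.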